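Two bonds have to be made in `C/[N:1]=[N+:4](\C)[N-:8]C(=O)C(F)(F)F.c1ccc([C:7]#[CH:9])nc1>>C[N:1]1[N:4](C)[N:8](C(=O)C(F)(F)F)[CH:9]=[C:7]1c1ccccn1`: N1-C7 and N8-C9. None has to be broken outright. The rest of the change lies in bonds that stay in place: N1-N4 drops to a single bond, and C7-C9, a triple bond in `[CH:9]#[C:7]c1ccccn1`, drops to a double bond. In `C/[N:1]=[N+:4](\C)[N-:8]C(=O)C(F)(F)F` three nitrogen atoms stand in a chain. N1 carries a methyl group and is double-bonded to N4; N4 carries the second methyl group and a formal positive charge; N8 carries the formal negative charge and the trifluoroacetyl group. The ends of the chain are N1 and N8, with N4 between them, and the new bonds go to these ends. The partner offers two carbon ends: C9 is the terminal carbon with its hydrogen, and C7 carries the six-membered ring, at the ring carbon next to the ring nitrogen. Which end meets which? The product `C[N:1]1[C:7](c2ccccn2)=[CH:9][N:8](C(=O)C(F)(F)F)[N:4]1C` answers that as drawn: N1 is joined to C7, the carbon with the six-membered ring, and N8 to C9, the carbon with the hydrogen. Three atoms of the chain and two of the alkyne thus close a five-membered ring, in which C7 and C9 are linked by a double bond and the three nitrogen atoms by single bonds. Both formal charges are gone in the product as drawn, and each ring nitrogen holds three single bonds. The six-membered ring and the trifluoroacetyl group enter the product unchanged, as substituents on C7 and N8. All of this happens in one step, and at its saddle point the reacting atoms N1, N4, N8, C9 and C7 form a ring of five atoms. How high is that saddle point? Each number in a solvent rests on single points at the gas-phase geometries, in electronic energy at B3LYP-D3(BJ)/def2-SVP, and is set against the gas phase; the barrier is counted from the complex of the two partners; up to 0.5 kcal/mol counts as about the same. For this step the calculation gives a barrier of 16.4 kcal/mol in the gas phase. In the conductor-like model acetonitrile lowers the barrier by 0.1 kcal/mol and toluene lowers it by 0.1 kcal/mol: both count as about the same as in the gas phase. In SMD acetonitrile lowers the barrier by 0.5 kcal/mol and toluene lowers it by 0.4 kcal/mol: both count as about the same as in the gas phase. Which of the two continuum models is used, the conductor-like one or SMD, moves the barrier by no more than 0.5 kcal/mol for either solvent. The charges are IAO charges. The labelled atoms are the chain nitrogens N1, N4 and N8 and the alkyne carbons C7 and C9; at them N1-C7 and N8-C9 form, N1-N4 drops to a single bond and C7-C9 drops to a double bond. At the transition state the labelled atoms bear 0.28 e less charge, signs aside, than at the reactant end of the path. Of every 100 steps computed alike whose labelled atoms bear over 0.10 e less charge, signs aside, at the transition state, acetonitrile in the conductor-like model lowers the barrier in 31, leaves it about the same in 35 and raises it in 34: this step is one of the 35 with about the same barrier; in SMD acetonitrile leaves this step's barrier about the same.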